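How far apart do two kinds of calculation place the barrier of the step `[CH2:3]=[N+:6]=[N-:5].C/[CH:9]=[CH:4]/[N+](=O)[O-]>>C[C@@H:9]1[CH2:3][N:6]=[N:5][C@H:4]1[N+](=O)[O-]`, and what does that say for a next step of its class?

As drawn, from left to right, this step is a 1,3-dipolar cycloaddition of a diazo compound to an alkene.

Two bonds have to be made, C3-C9 and N5-C4, and none has to be broken outright. C3-N6 drops to a single bond, and C9-C4 drops to a single bond. Between N6 and N5 a double bond is drawn on both sides of the arrow.

One molecule is diazomethane, a chain of three heavy atoms. C3 is its carbon end and carries two hydrogens. N6 is the central nitrogen, with a formal positive charge, and N5 is the terminal nitrogen, with a formal negative charge. The other molecule is nitropropene, drawn with trans geometry at its carbon-carbon double bond, which runs between C9 and C4. C9 carries a methyl group and one hydrogen; C4 carries a nitro group and one hydrogen. Of the two possible pairings of the ends, the drawn one joins the carbon end of diazomethane to the methyl-bearing C9 and the terminal nitrogen to the nitro-bearing C4.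

The product is a pyrazoline, a five-membered ring that holds N6 and N5 side by side as its azo unit. C9 now bears the methyl group and C4 the nitro group, each of these two carbons is a stereocentre as drawn, and N6 and N5 carry no formal charge.

Barriers from the separated molecules, in electronic energy, in the gas phase, on geometries optimised at B3LYP-D3(BJ)/def2-SVP.

+3.4 kcal/mol: by so much this step's barrier moves from B3LYP-D3(BJ)/def2-SVP, 7.1 kcal/mol, to ωB97M-V/def2-TZVP, 10.5 kcal/mol.

In its class, 633 steps computed alike, the same change comes to +4.0 kcal/mol in the median and to between +3.2 kcal/mol and +5.8 kcal/mol in eight of ten: this step lies inside that span.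

In eight of ten or more of these steps the class's median, added to the barrier at B3LYP-D3(BJ)/def2-SVP, gave the barrier at ωB97M-V/def2-TZVP to within 1.8 kcal/mol: on a next step of the class computed alike allow for that much.

On this step itself 7.1 kcal/mol with the median added gives 11.1 kcal/mol, 0.6 kcal/mol from the 10.5 kcal/mol at ωB97M-V/def2-TZVP: within that allowance.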